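Look at what sits on and next to the reacting atoms in `N#C[C:3]1=[CH:2]C[CH:6]=[CH:7]1.N#C[C:8]#[CH:1]>>N#C[C:3]1=[CH:7][C@@H:6]2C[C@H:2]1[CH:1]=[C:8]2C#N`. The step drawn here, read from left to right, is a Diels-Alder reaction with an alkyne as the dienophile. Start with the left-hand molecule, `N#C[C:3]1=[CH:2]C[CH:6]=[CH:7]1`, a five-membered carbon ring. Its two double bonds, C2-C3 and C7-C6, are joined through the single bond C3-C7, and these four carbons make up the diene. Which of them carries the cyano group? C3, one of the two inner carbons; C7, the other inner carbon, bears a hydrogen. The two ends of the diene, C2 and C6, each bear a hydrogen, and each is bonded to the methylene group that closes the ring. The cyano group therefore stands on the neighbour of C2, while the neighbours of C6 are C7 and the methylene carbon.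

Now the right-hand molecule, `[CH:1]#[C:8]C#N`. What does it offer? A carbon-carbon triple bond between C1 and C8, with a hydrogen on C1 and the second cyano group on C8. Which atoms pair up? C1 bonds to C2, and C8 bonds to C6, so the cyano-bearing alkyne carbon joins the diene end that has no cyano-bearing neighbour.

Two bonds form: C2-C1 and C6-C8. The others change their order: C3-C7 rises to a double bond, C2-C3 drops to a single bond, C7-C6 drops to a single bond, and C1-C8 drops from a triple bond to a double bond. What is new in the product, `N#C[C:3]1=[CH:7][C@@H:6]2C[C@H:2]1[CH:1]=[C:8]2C#N`? A bridged skeleton, in which the methylene carbon spans C2 and C6, each now a bridgehead carbon with one hydrogen, and each cyano group stands on a carbon of a double bond.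

B3LYP-D3(BJ)/def2-SVP, gas phase, for energies, geometries and harmonic frequencies alike; in this class two molecules meet at the saddle point, and both barriers count from the separated molecules. Added here is the change in zero-point energy, the energy that a molecule's vibrations keep even at absolute zero. A correction of +1.2 kcal/mol leads from 10.8 kcal/mol in electronic energy to 12.0 kcal/mol with zero-point energy. Four in five of 78 counted reactions of the class show a correction from +0.6 kcal/mol to +1.2 kcal/mol, median +1.0 kcal/mol. Among these reactions a correction of +1.0 kcal/mol brought the electronic barrier to the one with zero-point energy, within a margin of 0.4 kcal/mol, in at least four cases in five. 10.8 kcal/mol plus 1.0 kcal/mol makes 11.8 kcal/mol; computed: 12.0 kcal/mol; the gap, 0.2 kcal/mol, lies inside the margin.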